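In `C[C:10]#[N+:5][CH-:6]/[CH:2]=[C:1](/C1CCCC1)[CH3:9]>>C/[CH:10]=[N:5]/[CH:6]=[CH:2]\[C:1](C1CCCC1)=[CH2:9]`, H9-C9 has to break and H9-C10 has to form. C9 is the methyl carbon on C1, and C10 is the nitrile carbon, joined to N5 and carrying a methyl group of its own. A cyclopentyl group stands on C1. The hydrogen H9 has to leave one end of the chain and arrive at the other, and the drawing asks for other changes in the same step: C9-C1 rises to a double bond, C2-C6 rises to a double bond, N5-C10 drops to a double bond, and C1-C2 drops to a single bond.

As drawn, from left to right, this step is a [1,6] shift of hydrogen from a methyl group, cis to the dipole on the far carbon of the vinyl group, to the nitrile carbon of a C-vinyl nitrile ylide, giving a 2-azatriene.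

Before any number is trusted, what has to be known? How high is the saddle point between these two structures, in which kind of energy, and counted from which zero? Does the answer stay put when the kind of energy changes?

Throughout, energies are given in electronic energy at ωB97M-V/def2-TZVP//B3LYP-D3(BJ)/def2-SVP in the gas phase and a barrier is counted from the reactant at its lowest located minimum, unless something else is named. Start with the bare electronic energy: the step meets a barrier of 16.2 kcal/mol at ωB97M-V/def2-TZVP//B3LYP-D3(BJ)/def2-SVP in the gas phase, in electronic energy, above the reactant at its lowest located minimum. That number holds no vibrations. What do they change? Zero-point energy is the vibrational energy that a molecule keeps even at the bottom of its potential well. Once it is included, the step shows a barrier of 13.9 kcal/mol at ωB97M-V/def2-TZVP//B3LYP-D3(BJ)/def2-SVP in the gas phase, in electronic energy with zero-point energy, above the reactant at its lowest located minimum. Enthalpy is the next kind to ask about, and the step shows a barrier of 13.1 kcal/mol at ωB97M-V/def2-TZVP//B3LYP-D3(BJ)/def2-SVP in the gas phase, in enthalpy, above the reactant at its lowest located minimum. Free energy comes next, and here the calculation has a barrier of 14.9 kcal/mol at ωB97M-V/def2-TZVP//B3LYP-D3(BJ)/def2-SVP in the gas phase, in free energy (harmonic, 1 atm), above the reactant at its lowest located minimum.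

Is that number hostage to the low modes? Their treatment after Grimme gives a barrier of 14.9 kcal/mol at ωB97M-V/def2-TZVP//B3LYP-D3(BJ)/def2-SVP in the gas phase, in free energy (low modes after Grimme, 1 atm), above the reactant at its lowest located minimum. Is it safe from the choice of standard state? Harmonic modes at the other standard state give a barrier of 14.9 kcal/mol at ωB97M-V/def2-TZVP//B3LYP-D3(BJ)/def2-SVP in the gas phase, in free energy (harmonic, 1 M), above the reactant at its lowest located minimum. With both changes in place, the step has a barrier of 14.9 kcal/mol at ωB97M-V/def2-TZVP//B3LYP-D3(BJ)/def2-SVP in the gas phase, in free energy (low modes after Grimme, 1 M), above the reactant at its lowest located minimum.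

What of the zero itself? Does the path begin at the reactant's lowest minimum, or at a minimum of its own? Back in electronic energy, the calculation has a barrier of 14.5 kcal/mol at ωB97M-V/def2-TZVP//B3LYP-D3(BJ)/def2-SVP in the gas phase, in electronic energy, above the minimum at the reactant end of the path.

Where does the step lead, and how far does the answer depend on the level? The step shows a -18.3 kcal/mol reaction energy at B3LYP-D3(BJ)/def2-SVP in the gas phase, in electronic energy, between the minima at the two ends of the path. The path closes with a -24.9 kcal/mol reaction energy at ωB97M-V/def2-TZVP//B3LYP-D3(BJ)/def2-SVP in the gas phase, in electronic energy, between the minima at the two ends of the path.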